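`c1ccc([C:8]#[N+:3][S-:7])cc1.COCC[C:2]#[CH:1]>>COCC[c:2]1[c:8](-c2ccccc2)[n:3][s:7][cH:1]1`

`c1ccc([C:8]#[N+:3][S-:7])cc1.COC(=O)CC[C:2]#[CH:1]>>COC(=O)CC[c:2]1[c:8](-c2ccccc2)[n:3][s:7][cH:1]1`

As drawn, from left to right, either reaction is a 1,3-dipolar cycloaddition of a nitrile sulfide to an alkyne.

Both reactions share one partner and one set of reacting atoms. The shared partner is a nitrile sulfide: a phenyl ring stands on C8, C8 is triply bonded to N3, and N3 is bonded to S7, with a formal positive charge on N3 and a formal negative charge on S7. The other partner is in each case a terminal alkyne, with hydrogen on C1 and a carbon chain on C2. In both reactions C8-C2 and S7-C1 are the new bonds, so the two ends of the nitrile sulfide, C8 and S7, join the two alkyne carbons. No bond breaks: C8-N3 and C2-C1, drawn triple in the reactants, remain as bonds of the new ring.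

The chain has in both members a methylene carbon attached to C2, and the one group that is changed stands on that methylene, so one carbon lies between this group and C2. In the methoxymethyl member the group is a second methylene bearing an ether oxygen with a methyl group. In the (methoxycarbonyl)methyl member it is a second methylene bearing a methyl ester group.

Each product holds a five-membered ring with sulfur and nitrogen as neighbours, an isothiazole. The ring runs S7, N3, C8, C2, C1 and back to S7, with the phenyl ring on C8, hydrogen on C1 and the chain of the member on C2.

Every barrier below is an electronic energy in the gas phase; which barrier is the lower is said only for gaps over 1.0 kcal/mol; no structure is optimised anew for either level: the geometries are those of B3LYP-D3(BJ)/def2-SVP; the zero of both barriers is the separated molecules.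

At B3LYP-D3(BJ)/def2-SVP the barrier is 8.6 kcal/mol for the methoxymethyl member and 7.3 kcal/mol for the (methoxycarbonyl)methyl member: the two lie 1.3 kcal/mol apart, and the (methoxycarbonyl)methyl member has the lower barrier.

The methoxymethyl member's barrier stands at 12.6 kcal/mol and the (methoxycarbonyl)methyl member's at 11.5 kcal/mol at ωB97M-V/def2-TZVP; the (methoxycarbonyl)methyl member's is the lower by 1.1 kcal/mol.

Between B3LYP-D3(BJ)/def2-SVP and ωB97M-V/def2-TZVP the two barriers move by +4.0 kcal/mol (the methoxymethyl member) and +4.2 kcal/mol (the (methoxycarbonyl)methyl member); the (methoxycarbonyl)methyl member's barrier less the methoxymethyl member's makes a gap of -1.3 kcal/mol before the change and of -1.1 kcal/mol after, a move of 0.2 kcal/mol.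

With 343 pairs of 273 reactions of this class counted, the median size of a barrier's move is 3.8 kcal/mol, that of a gap's move 0.3 kcal/mol; 0.7 kcal/mol or less is the move of eight gaps in ten; of the 116 pairs whose gap is called at B3LYP-D3(BJ)/def2-SVP, the order at ωB97M-V/def2-TZVP is the same in 96, the reverse in none and too close to call in 20; the count takes in this pair too.

If a further pair of this class is in question, the estimate of the gap at ωB97M-V/def2-TZVP is the gap at B3LYP-D3(BJ)/def2-SVP, to within 0.7 kcal/mol in eight cases of ten; a single barrier is another matter: its median move, 3.8 kcal/mol, is at least twice the gap's, 0.3 kcal/mol; these numbers leave aside how near either level comes to the truth.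

This pair's gap moves by 0.2 kcal/mol, within the allowance of 0.7 kcal/mol; and the order stands: the lower barrier is the (methoxycarbonyl)methyl member's at B3LYP-D3(BJ)/def2-SVP and at ωB97M-V/def2-TZVP.

How often such an estimate holds was counted on some computed cases of the class; for further cases it may hold less often.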